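Look at the drawing with me and begin with the groups at the reacting atoms: `O=[C:7]([N:1]=[N+:8]=[N-:4])[c:2]1ccccc1C1CCC1>>[N:4]#[N:8].O=[C:7]=[N:1][c:2]1ccccc1C1CCC1`. As drawn, from left to right, this step is a Curtius rearrangement. What sits on C7? It has three partners: a doubly bonded oxygen, the azide chain through N1, and the benzene ring through C2. The left side is one molecule, an acyl azide, and you can read its chain atom by atom: N1 carries N8, N8 carries N4, with a formal positive charge on N8 and a formal negative charge on N4. And what stands next to C2? The neighbouring ring carbon bears a cyclobutyl group, a four-membered carbon ring attached through a single bond, while the remaining four positions of the benzene ring carry hydrogen.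

What do you find on the right? Two molecules. One is dinitrogen, built from N4 and N8. The other is an aryl isocyanate, in which C7 is doubly bonded to both its oxygen and N1, and N1 is attached to the benzene ring at C2. Neither product carries a formal charge. Which bond is new? C2-N1 forms, joining the ring carbon directly to the nitrogen. Which bonds are gone? C2-C7 breaks, detaching the carbonyl carbon from the ring, and N1-N8 breaks, releasing the dinitrogen unit. C7-N1 rises to a double bond. N8-N4, drawn double in the azide, is the triple bond of dinitrogen on the product side.

The energies are electronic, in the gas phase; one set of geometries, optimised at B3LYP-D3(BJ)/def2-SVP, serves both levels; each reaction energy is taken between the separate, relaxed molecules of the two sides. This step's reaction energy is -46.9 kcal/mol at B3LYP-D3(BJ)/def2-SVP and -51.8 kcal/mol at B3LYP-D3(BJ)/def2-TZVP: the reaction energy shifts by -4.9 kcal/mol. Among the 224 steps counted for this class, the shift has its median at -4.8 kcal/mol; -5.4 kcal/mol to -4.5 kcal/mol holds eight of ten; among those counted, this step lies inside that span. For a further step of this class, the estimate of the reaction energy at B3LYP-D3(BJ)/def2-TZVP is the value at B3LYP-D3(BJ)/def2-SVP less 4.8 kcal/mol, give or take 0.6 kcal/mol (how far that span reaches from its median); that margin is on the change of level alone. Worked on this step, -46.9 kcal/mol less 4.8 kcal/mol makes -51.7 kcal/mol; at B3LYP-D3(BJ)/def2-TZVP the calculation gives -51.8 kcal/mol; the difference, 0.1 kcal/mol, is inside the margin.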